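A: On seeing `C[C@@H:6]1[O:2][C:3](=O)[C@@H:1]1N`, the forecaster thought of a four-membered ring that would give up carbon dioxide in one go. The drawn structures say which bonds are involved. C1-C3 breaks and C6-O2 breaks. C6-C1 and C3-O2 rise to double bonds, and the products are `C/C=C\N` and `O=C=O`.

B: Which of the two ring bonds did the forecaster think would stretch further?

A: The forecaster reasoned that the carbon-oxygen ring bond should be the weaker and more polarizable of the two. It expected that bond to be the more stretched one at the saddle point. The forecaster pictured positive character building on C6, and it thought that the methyl group would help to carry it. O2 was expected to share its growing negative charge with the carbonyl oxygen.

B: And the carbon-carbon bond to the carbonyl carbon?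

A: The forecaster expected it to be stretched by a smaller amount. It reasoned that the amino group on C1 would feed electron density toward the growing double bond, and that this should ease the charge separation.

B: What did that imply for the height of the climb?

A: The forecaster argued that breaking two sigma bonds at once would be costly. It reasoned that only a growing pi bond and the relaxing carbonyl group would pay any of that back. As for position, the forecaster judged that the bond breaking should be about midway on average, so it expected a saddle point in the middle of the path.

B: Then the geometry. Where do the two bonds start?

A: In the ring the calculation gives a C1-C3 distance of 1.54 Å at the reactant end of the path and a C6-O2 distance of 1.47 Å. At the saddle point it gives 1.75 Å for C1-C3 and 2.17 Å for C6-O2 at the transition state.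

B: Distances are one measure. How far have the bonds themselves changed?

A: A word on definitions: the bond orders are of Wiberg's kind, in the IAO basis and the charges are IAO charges. By that measure the calculation finds that the bond order of C1-C3 at the transition state, 0.58, is larger than that of C6-O2, 0.20. In terms of progress, C6-O2 has made 78% of its change in bond order at the transition state, whereas C1-C3 has made 36% of its change in bond order.

B: And on average?

A: The calculation finds that the two breaking bonds have made 57% of their change in bond order on average. As for the course of events, along the path the bonds change in one stage.

B: Does charge gather on the oxygen?

A: For the ring oxygen the calculation gives a charge of -0.37 e on O2 at the reactant end of the path and then a charge of -0.52 e on O2 at the transition state. On the methyl-bearing carbon it gives a charge of 0.10 e on C6 at the reactant end of the path and then a charge of 0.12 e on C6 at the transition state.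

B: Now the energy. Counted from where?

A: The convention is this: barriers are counted from the minimum at the reactant end of the path; unless something else is named they are given in electronic energy, in the gas phase, at B3LYP-D3(BJ)/def2-SVP. The calculation gives a 34.7 kcal/mol barrier in electronic energy above the minimum at the reactant end of the path at B3LYP-D3(BJ)/def2-SVP in the gas phase.

B: Take the guesses one at a time. The height?

A: On the height, the blind forecast of 34.0 kcal/mol for the barrier in electronic energy above the minimum at the reactant end of the path at B3LYP-D3(BJ)/def2-SVP in the gas phase came out 0.7 kcal/mol too low, which counts as a hit.

B: The carbon-carbon distance?

A: On that bond, the blind forecast of 1.85 Å for C1-C3 at the transition state came out 0.10 Å too long, which counts as a hit.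

B: The carbon-oxygen distance?

A: There, the forecast of 2.05 Å for C6-O2 came out 0.12 Å too short, which counts as a hit.

B: And the place of the saddle point on the path?

A: On that point, the blind forecast that the transition state would be central holds: the saddle point is central.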